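Which bonds change in `N[C:5](N)([OH:1])[CH2:6][O:8]O>>N[C:5](N)([O:8]O)[CH2:6][OH:1]`, and what margin goes with a barrier estimated for a further step of this kind? This step is classed by the bonds that change in it: two carbon-oxygen bonds form and two carbon-oxygen bonds break; the other members are steps that start from one molecule, taken from two public data sets and computed anew, that share this pattern. The sorting looks at the changing bonds and at which of them share an atom, at nothing beyond in the molecule; the members hold up to 9 non-hydrogen atoms. The groups on the reacting atoms can be read directly from the drawing. C5 carries two amino groups and the hydroxyl oxygen O1, and C6 is its fourth neighbour. C6 is a methylene carbon, with two hydrogens, C5 and O8 as its neighbours. O8 is the oxygen of a hydroperoxide group that is bonded to C6; the second oxygen of that group bears a hydrogen and carries no label. Each of the two carbons holds one reacting oxygen in the reactant, and the step exchanges them. C5-O1 breaks and C6-O8 breaks. At the saddle point the reacting atoms C5, O1, C6 and O8 form a ring of four atoms. In the product the new bonds are C5-O8 and C6-O1: C5 now bears the hydroperoxide group through O8 along with its two amino groups, and C6 bears the hydroxyl group of O1. Reactant and product are isomers, and both are drawn without formal charges. In this class one molecule passes through the saddle point; level, geometries and harmonic frequencies: B3LYP-D3(BJ)/def2-SVP, gas phase; both barriers count from the minimum at the reactant end of the path. The zero-point energy is the vibrational energy left at absolute zero; the saddle point's share less the starting point's is added to the electronic barrier. This step's barrier: 57.3 kcal/mol in electronic energy, 54.6 kcal/mol with zero-point energy; the correction is -2.7 kcal/mol. 127 of this class's steps give a median correction of -3.4 kcal/mol; their middle four fifths span -4.2 kcal/mol to -2.8 kcal/mol; the step told here lies over that range. With 3.4 kcal/mol taken off, the electronic barrier met the barrier with zero-point energy within 0.8 kcal/mol in at least four of five counted steps; the same serves for a further step of the class. Tried on this step: 57.3 kcal/mol with 3.4 kcal/mol taken off comes to 53.9 kcal/mol; the calculation gives 54.6 kcal/mol: 0.7 kcal/mol off, inside the margin; the margin is the greater distance from the median to an end of the range, so a step past the end nearer the median may still fall inside it.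

How often such an estimate holds was counted on some computed cases of the class; for further cases it may hold less often.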